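`C[C@@:3]1(c2ccccn2)[CH:9]=[CH:2][O:6]1>>C/[C:3](c1ccccn1)=[CH:9]/[CH:2]=[O:6]`

`C[C@@:3]1(C(F)F)[CH:9]=[CH:2][O:6]1>>C/[C:3](C(F)F)=[CH:9]/[CH:2]=[O:6]`

The two reactions shown share their class: either one, taken from left to right as drawn, is a four-electron ring opening of a 2H-oxete.

One group separates the two reactions: on C3, the 2-pyridyl member bears a 2-pyridyl group and the difluoromethyl member a difluoromethyl group. On the left-hand side of each reaction stands a four-membered ring of O6, C2, C9 and C3, with a double bond between C2 and C9, and with C3 bearing a methyl group beside the group that varies. On the right-hand side the ring is open: a chain runs from O6 through C2 and C9 to C3, and O6 and C2 form the carbonyl group of an aldehyde. In both reactions, O6-C3 breaks, O6-C2 rises to a double bond, C9-C3 rises to a double bond, and C2-C9 drops to a single bond. The varied group stands directly on C3 on both sides, and C3 is an atom whose bonds change. On the left, C3 is a ring atom bonded to O6; on the right, it is a doubly bonded carbon at the end of the chain, three bonds from O6. The atom that joins the varied group to C3 is a ring carbon next to the ring nitrogen in the 2-pyridyl member, and a carbon bearing two fluorine atoms in the difluoromethyl member.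

The structures of reactants and products were optimised once, in the gas phase, and both media use them; which member has the lower, that is the more negative, reaction energy is said only for differences above 1.0 kcal/mol; right-hand side less left-hand side, taken between the reactant and the product, each at its lowest located minimum: that is either member's reaction energy; the level B3LYP-D3(BJ)/def2-SVP and electronic energy are common to the four reaction energies.

In the gas phase the reaction energy of the 2-pyridyl member is -26.2 kcal/mol and that of the difluoromethyl member -24.9 kcal/mol: a difference of 1.3 kcal/mol, and the 2-pyridyl member lies lower.

The 2-pyridyl member's reaction energy in a conductor-like polarizable continuum model of toluene amounts to -27.6 kcal/mol, the difluoromethyl member's to -25.2 kcal/mol; the two differ by 2.4 kcal/mol, with the 2-pyridyl member the lower.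

The difference, the difluoromethyl member's reaction energy less the 2-pyridyl member's, is what a formal exchange would cost or give: the difluoromethyl member's reaction forwards together with the 2-pyridyl member's backwards.

On going from the gas phase to the conductor-like model of toluene the reaction energy of the 2-pyridyl member shifts by -1.4 kcal/mol, the one of the difluoromethyl member by -0.3 kcal/mol; that takes the difference from +1.3 kcal/mol to +2.4 kcal/mol: a change of 1.1 kcal/mol.

Within the class (368 counted pairs from 264 reactions), signs aside, the median is 0.5 kcal/mol for a reaction energy's shift and 0.3 kcal/mol for a difference's change, and 0.6 kcal/mol bounds the change in eight pairs out of ten; for the 303 pairs that can be ranked in the gas phase, the ranking in the conductor-like model of toluene is the same in 295, reversed in none and too close to call in 8; that count includes this pair.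

For one more pair from the class, no correction is applied: the difference in the gas phase is taken over in the conductor-like model of toluene, and eight times out of ten that misses by 0.6 kcal/mol or less; of the 303 ranked pairs the ranking survives in 295; one reaction energy alone shifts by 0.5 kcal/mol in the median, more than the 0.3 kcal/mol of a difference but short of double; agreement between the two settings is counted; the accuracy of the continuum model is a separate matter.

For this pair the rule is off by 1.1 kcal/mol, a miss outside the 0.6 kcal/mol that covers eight pairs in ten; the ranking is the same both times: the 2-pyridyl member lies lower in the gas phase and in the conductor-like model of toluene.

How often such an estimate holds was counted on some computed cases of the class; for further cases it may hold less often.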